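Here is a drawing a synthetic chemist reads as a transfer of hydrogens between two small molecules. In `[CH3:5][CH:3]=O` the carbonyl carbon C3 carries the oxygen and the aldehyde hydrogen H3, and right beside it stands the methyl carbon C5, with H5 as one of its three hydrogens. In `[CH2:6]=[CH:9]C(C)(C)N` the inner vinyl carbon C9 sits on a carbon bearing two methyl groups and the amino group, while the outer carbon C6 is a plain methylene end. The reaction as drawn is `O=[CH:3][CH3:5].CC(C)(N)[CH:9]=[CH2:6]>>O=[C:3]=[CH2:5].CC(C)(N)[CH2:9][CH3:6]`.

Reading across the arrow, H3 leaves C3 for C9, and H5 leaves C5 for C6. So C3-H3 and C5-H5 break, while C9-H3 and C6-H5 form. C5-C3 rises to a double bond and C9-C6 drops to a single bond. The aldehyde ends up as `C=C=O` and the alkene as `CCC(C)(C)N`. At the saddle point the reacting atoms form a ring of six atoms.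

The saddle point and the minima on both sides were optimised at B3LYP-D3(BJ)/def2-SVP, and every other level here is a single point on those geometries. How high does this saddle point stand above the two starting molecules? How far does that number differ from level to level? And what does the transfer of hydrogens yield overall?

Unless something else is named, an energy here is an electronic energy at B3LYP-D3(BJ)/def2-SVP in the gas phase, and a barrier is counted from the separated molecules. On the optimised structures, the calculation finds a barrier of 49.8 kcal/mol in electronic energy above the separated molecules at B3LYP-D3(BJ)/def2-SVP in the gas phase. One single point on those geometries gives a barrier of 59.7 kcal/mol in electronic energy above the separated molecules at M06-2X/def2-TZVP//B3LYP-D3(BJ)/def2-SVP in the gas phase. The other single point comes out at a barrier of 60.1 kcal/mol in electronic energy above the separated molecules at ωB97M-V/def2-TZVP//B3LYP-D3(BJ)/def2-SVP in the gas phase.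

Now the two sides of the arrow, with the saddle point left out. Weighing the two products against the two starting molecules, the calculation arrives at a reaction energy in electronic energy between the separate, relaxed molecules of the two sides at B3LYP-D3(BJ)/def2-SVP in the gas phase that comes to -3.4 kcal/mol. The first single point puts the same balance at a reaction energy in electronic energy between the separate, relaxed molecules of the two sides at M06-2X/def2-TZVP//B3LYP-D3(BJ)/def2-SVP in the gas phase that comes to -4.0 kcal/mol. From the other single point comes a reaction energy in electronic energy between the separate, relaxed molecules of the two sides at ωB97M-V/def2-TZVP//B3LYP-D3(BJ)/def2-SVP in the gas phase that comes to -3.7 kcal/mol.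

Back to the saddle point, taking each single point in turn against the level that located it. Set against B3LYP-D3(BJ)/def2-SVP, M06-2X/def2-TZVP//B3LYP-D3(BJ)/def2-SVP raises the barrier, counted from the separated molecules, by 9.9 kcal/mol, both in electronic energy in the gas phase. For the remaining level, set against B3LYP-D3(BJ)/def2-SVP, ωB97M-V/def2-TZVP//B3LYP-D3(BJ)/def2-SVP raises the barrier, counted from the separated molecules, by 10.3 kcal/mol, both in electronic energy in the gas phase.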